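`COC(=O)[c:3]1o[cH:9][cH:5][cH:8]1.C/[N:2]=[CH:1]/c1ccoc1`

The ester group sits on C3 of the furan ring in `COC(=O)[c:3]1o[cH:9][cH:5][cH:8]1`, beside the ring oxygen, and C9, on the other side of that oxygen, carries a hydrogen. In `C/[N:2]=[CH:1]/c1ccoc1` a methyl group sits on N2, and a second furan ring sits on C1. The reaction as drawn is `COC(=O)[c:3]1o[cH:9][cH:5][cH:8]1.C/[N:2]=[CH:1]/c1ccoc1>>COC(=O)[C@:3]12O[C@H:9]([CH:5]=[CH:8]1)[C@H:1](c1ccoc1)[N:2]2C`. Two bonds form, C9-C1 and C3-N2, and the ring oxygen ends up as a bridge between C3 and C9. C1-N2 drops to a single bond, C9-C5 and C8-C3 drop to single bonds, and C5-C8 rises to a double bond. As drawn, from left to right, this step is a hetero-Diels-Alder reaction of a diene with a heterodienophile.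

At the saddle point the reacting atoms form a ring of six atoms, and the shape is endo. That saddle point and the minima on both sides were optimised at B3LYP-D3(BJ)/def2-SVP, and every other level here is a single point on those structures. Anyone who picks up a barrier for this step has to ask: how far does the number shift from level to level, and how high is it at each one? The level is B3LYP-D3(BJ)/def2-SVP in the gas phase, the energies are given in electronic energy and a barrier is counted from the separated molecules, unless something else is named.

Take the shifts one level at a time. Set against B3LYP-D3(BJ)/def2-SVP, B3LYP/6-31G(d)//B3LYP-D3(BJ)/def2-SVP raises the barrier, counted from the separated molecules, by 10.9 kcal/mol; both barriers are in electronic energy in the gas phase. For the dispersion term on its own, at B3LYP-D3(BJ)/def2-SVP, in electronic energy, the D3(BJ) dispersion term lowers the barrier, counted from the separated molecules, by 11.2 kcal/mol. With that term kept and the basis set changed, set against B3LYP-D3(BJ)/def2-SVP, B3LYP-D3(BJ)/6-31G(d)//B3LYP-D3(BJ)/def2-SVP moves the barrier, counted from the separated molecules, by 0.4 kcal/mol: the two values count as about the same; both barriers are in electronic energy in the gas phase. Another basis set with the same term brings the next case: set against B3LYP-D3(BJ)/def2-SVP, B3LYP-D3(BJ)/def2-TZVP//B3LYP-D3(BJ)/def2-SVP raises the barrier, counted from the separated molecules, by 4.7 kcal/mol; both barriers are in electronic energy in the gas phase. For the last level, with another functional on that basis set, set against B3LYP-D3(BJ)/def2-SVP, PBE0-D3(BJ)/def2-TZVP//B3LYP-D3(BJ)/def2-SVP moves the barrier, counted from the separated molecules, by 0.1 kcal/mol: the two values count as about the same; both barriers are in electronic energy in the gas phase.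

Now the barriers themselves, in the same order of levels. In the calculation, one set of structures, the saddle point and the minima on both sides as optimised at B3LYP-D3(BJ)/def2-SVP, gives a barrier in electronic energy above the separated molecules in the gas phase of 32.0 kcal/mol at B3LYP-D3(BJ)/def2-SVP, 42.9 kcal/mol at B3LYP/6-31G(d), 43.2 kcal/mol at B3LYP/def2-SVP, 31.6 kcal/mol at B3LYP-D3(BJ)/6-31G(d), 36.7 kcal/mol at B3LYP-D3(BJ)/def2-TZVP and 31.9 kcal/mol at PBE0-D3(BJ)/def2-TZVP.

What about the product against the two starting molecules? The optimised structures carry a reaction energy of 10.1 kcal/mol between the separate, relaxed molecules of the two sides, in electronic energy at B3LYP-D3(BJ)/def2-SVP in the gas phase. Next stands a reaction energy of 21.5 kcal/mol between the separate, relaxed molecules of the two sides, in electronic energy at B3LYP/6-31G(d)//B3LYP-D3(BJ)/def2-SVP in the gas phase. Beside it comes a reaction energy of 21.3 kcal/mol between the separate, relaxed molecules of the two sides, in electronic energy at B3LYP/def2-SVP//B3LYP-D3(BJ)/def2-SVP in the gas phase. Then there is a reaction energy of 10.3 kcal/mol between the separate, relaxed molecules of the two sides, in electronic energy at B3LYP-D3(BJ)/6-31G(d)//B3LYP-D3(BJ)/def2-SVP in the gas phase. The step also has a reaction energy of 16.2 kcal/mol between the separate, relaxed molecules of the two sides, in electronic energy at B3LYP-D3(BJ)/def2-TZVP//B3LYP-D3(BJ)/def2-SVP in the gas phase. The last value is a reaction energy of 6.3 kcal/mol between the separate, relaxed molecules of the two sides, in electronic energy at PBE0-D3(BJ)/def2-TZVP//B3LYP-D3(BJ)/def2-SVP in the gas phase.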